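Propene `C=CC` and the amidine `[H]/N=C\N(C)O` give one molecule in the step `C[CH:7]=[CH2:4].[H]/N=[CH:3]\[N:2](C)O>>[H]/N=[CH:3]/[C@H:7](C)[CH2:4][N:2](C)O`. How high is the barrier, and what kind of transition state is it: nearer one side or between the two? The RGD1 data set gives the saddle point and the energies: electronic energies at B3LYP-D3/TZVP in the gas phase, each side as the set optimised it, each molecule on its own. Ours, on the set's geometries, are the bond orders (Wiberg, IAO basis) and the IAO charges, at B3LYP-D3(BJ)/def2-SVP. The set assigned the saddle point to this reaction with a trained classifier, and it reports no path followed from it at a DFT level.

Which bonds change? In the reactant, N2 carries a methyl group and a hydroxyl group and is bonded to the imine carbon C3. In the product, the two alkene carbons stand between them. C3-C7 forms, N2-C4 forms, and N2-C3 breaks. C7-C4 drops to a single bond.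

Which atoms bond? C7 is the alkene carbon with the methyl group, and it takes the imine carbon. C4 is the methylene end, and it takes the nitrogen.

What shape does the transition state have? The reacting atoms N2, C3, C7 and C4 form a ring of four atoms. The optimised saddle point has lengths of 2.10 Å for C3-C7 and 1.80 Å for N2-C4 and 1.57 Å for N2-C3 at the transition state.

How far has each bond come there? In shares of the change, C3-C7 stands at 38% of its change in bond order, and N2-C4 stands at 57% of its change in bond order. For the breaking bond, N2-C3 stands at 30% of its change in bond order. On the two bonds at nitrogen: at the transition state, N2-C4 is further along than N2-C3.

Where does that place the saddle point? Over the three bonds, on average the three forming and breaking bonds stand at 42% of their change in bond order at the transition state, and the saddle point is central.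

How high is the climb? The calculation finds a barrier of 54.6 kcal/mol above the separate reactants.

What does the product side look like in energy? The step has a reaction energy of -16.2 kcal/mol. The way back meets a reverse barrier above the product that comes to 70.8 kcal/mol.

The answer: a barrier of 54.6 kcal/mol above the separate reactants at B3LYP-D3/TZVP; a central transition state.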